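`C[C:6](=O)[NH:9]C[C:1](C)=[C:7]=O`

Reading the drawing: N9 carries an acetyl group, whose carbonyl carbon is C6, and one methylene away sits C1, the inner carbon of a ketene with C7 as its outer carbon: `C[C:6](=O)[NH:9]C[C:1](C)=[C:7]=O>>C[C:6](=O)[C@@:1]1(C)C[NH:9][C:7]1=O`. The class of this step gathers steps that start from one molecule, drawn from two public data sets and recomputed at one level, in each of which, as here, a carbon-carbon bond forms, a carbon-nitrogen bond forms, a carbon-nitrogen bond breaks and a carbon-carbon double bond becomes a single bond. The class takes in which changing bonds share an atom and leaves out all else in a structure; in size the members go up to 10 non-hydrogen atoms.

The reactant is one open chain. N9 holds a hydrogen, the methylene and C6; C6 holds a methyl group and its carbonyl oxygen. C1 holds a methyl group and the methylene and is doubly bonded to C7, which is doubly bonded to oxygen. The new bond C6-C1 forms at the inner ketene carbon, and the new bond N9-C7 forms at the outer one. N9-C6 breaks, and C1-C7 drops to a single bond. At the saddle point the reacting atoms C6, C1, C7 and N9 form a ring of four atoms. The product is a four-membered lactam, its ring made of C1, the methylene, N9 and C7. C1 is now a stereocentre bearing a methyl group, the acetyl group, the ring methylene and C7; C7 is the lactam carbonyl carbon, bonded to N9.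

One level throughout, B3LYP-D3(BJ)/def2-SVP, gas phase, geometries and harmonic frequencies included; in this class one molecule passes through the saddle point; each barrier is taken from the minimum at the reactant end of the path. To the electronic barrier is added the change in zero-point energy, the energy that a molecule's vibrations keep even at absolute zero. This step's barrier: 58.3 kcal/mol in electronic energy, 57.6 kcal/mol with zero-point energy; the correction is -0.7 kcal/mol. Over 180 counted steps of the class: a median correction of -2.0 kcal/mol, -3.8 kcal/mol to -1.2 kcal/mol for four in five; this step's correction lies over that range. With only the electronic barrier of a further step in hand: take off 2.0 kcal/mol, keep 1.8 kcal/mol as margin; at least four of five counted steps lay inside. For this step the median correction gives 56.3 kcal/mol, the computed barrier 57.6 kcal/mol: a gap of 1.3 kcal/mol, inside the margin; the margin is the longer of that range's two sides from the median, so a step beyond the end nearer the median can still lie inside it.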